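Student: When `C=[S+][O-]` adds across the triple bond of `C#CCO`, which way round does the ring close?

Tutor: Let us begin with what the two ways round have in common. The starting molecules are identical, and with labels they read `[CH2:6]=[S+:4][O-:2]` and `OC[C:9]#[CH:7]`. In the small molecule, C6 is doubly bonded to S4, S4 carries the formal plus charge, and O2, bonded to S4, carries the formal minus charge. These three atoms make a chain with two ends, C6 and O2. In the other molecule, C9 and C7 share the triple bond; C9 carries the hydroxymethyl group and C7 carries a hydrogen. Each end of the chain must bond to one of those two carbons, and either way a five-membered ring results, with S4 in it. C6-S4 drops to a single bond, and the triple bond between the two carbons drops to a double bond.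

The fork lies in the pairing. Here is one pairing: `[CH2:6]=[S+:4][O-:2].OC[C:9]#[CH:7]>>OC[C:9]1=[CH:7][O:2][S:4][CH2:6]1`. C6-C9 forms and O2-C7 forms. This is the substituted carbon at carbon path, and its product is `OCC1=COSC1`. Here is the other: `[CH2:6]=[S+:4][O-:2].OC[C:9]#[CH:7]>>OC[C:9]1=[CH:7][CH2:6][S:4][O:2]1`. C6-C7 forms and O2-C9 forms. This is the substituted carbon at oxygen path, and its product is `OC[C:9]1=[CH:7][CH2:6][S:4][O:2]1`. One product has C9 bonded to C6, and the other has C9 bonded to O2.

That leaves three things open. How far have the new bonds come at each transition state? How high is each barrier? And what differs between the two saddle points?

Before we follow either path, a word on the measures: the bond orders are of Wiberg's kind, in the IAO basis and the charges are IAO charges, at B3LYP-D3(BJ)/def2-SVP. Take the substituted carbon at carbon path, whose reacting atoms form a ring of five atoms at the transition state. On average the two forming bonds stand at 30% of their change in bond order at the transition state of the substituted carbon at carbon path, and the same saddle point shows a synchronicity of 0.86 at the transition state of the substituted carbon at carbon path. Now turn to the substituted carbon at oxygen path, whose reacting atoms also form a ring of five atoms. On average the two forming bonds stand at 30% of their change in bond order at the transition state of the substituted carbon at oxygen path, and this saddle point shows a synchronicity of 0.50 at the transition state of the substituted carbon at oxygen path.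

Next come the heights of the two barriers. Unless the sentence names something else, read every energy as electronic energy at ωB97M-V/def2-TZVP on geometries from B3LYP-D3(BJ)/def2-SVP in the gas phase and every barrier as measured from the separated molecules. Setting the two paths side by side, going from the substituted carbon at oxygen path to the substituted carbon at carbon path raises the barrier in electronic energy above the separated molecules at ωB97M-V/def2-TZVP//B3LYP-D3(BJ)/def2-SVP in the gas phase by 5.3 kcal/mol, from 16.5 kcal/mol to 21.8 kcal/mol. The substituted carbon at oxygen path is favoured over the substituted carbon at carbon path, of the paths computed. For a second reading of the same two saddle points, the barrier in electronic energy above the separated molecules at B3LYP-D3(BJ)/def2-SVP in the gas phase on the substituted carbon at carbon path, 11.7 kcal/mol, is higher than that on the substituted carbon at oxygen path, 2.8 kcal/mol. Past the saddle points, the calculation gives a reaction energy of -53.7 kcal/mol in electronic energy between the separate, relaxed molecules of the two sides at ωB97M-V/def2-TZVP//B3LYP-D3(BJ)/def2-SVP in the gas phase on the substituted carbon at carbon path. Beside it stands a reaction energy of -54.7 kcal/mol in electronic energy between the separate, relaxed molecules of the two sides at ωB97M-V/def2-TZVP//B3LYP-D3(BJ)/def2-SVP in the gas phase on the substituted carbon at oxygen path.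

What, then, sets the two transition states apart? Start with their place along the path: the transition state is early in both paths. How evenly do the two forming bonds advance? The synchronicity at the transition state of the substituted carbon at carbon path, 0.86, is larger than that at the transition state of the substituted carbon at oxygen path, 0.50. Which of the two new bonds has come further on the substituted carbon at oxygen path? C6-C7 is further along than O2-C9 at the transition state of the substituted carbon at oxygen path.

Then come the charges, atom by atom. Around the former triple bond, the optimised structure has C9 with a charge of -0.08 e at the transition state of the substituted carbon at carbon path and C7 with a charge of -0.14 e. The other path has C9 with a charge of 0.04 e at the transition state of the substituted carbon at oxygen path and C7 with a charge of -0.21 e. At the carbon end of the chain, the charge on C6 at the transition state of the substituted carbon at carbon path, -0.45 e, is more negative than that at the transition state of the substituted carbon at oxygen path, -0.41 e. At the oxygen end, the charge on O2 at the transition state of the substituted carbon at oxygen path, -0.77 e, is more negative than that at the transition state of the substituted carbon at carbon path, -0.69 e. Does the charge on O2 at the transition state go along with the barrier?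

In this pair the lower barrier in electronic energy above the separated molecules at ωB97M-V/def2-TZVP//B3LYP-D3(BJ)/def2-SVP in the gas phase goes with the more negative charge on O2 at the transition state.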